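The forecaster had before it the drawn reaction `FC(F)(F)[CH2:4]/[CH:3]=[CH:7]\[CH:1]=[CH2:6]>>FC(F)(F)/[CH:4]=[CH:3]/[CH:7]=[CH:1]\[CH3:6]`, the list of bonds that change, the level of theory and the medium. It had no energy, no distance and no bond order from any calculation. What the structures themselves show is plain enough. In the reactant `[CH2:6]=[CH:1]/[CH:7]=[CH:3]\[CH2:4]C(F)(F)F` the carbon C4 carries the trifluoromethyl group and the hydrogen H4, and it is joined through C3, C7 and C1 to the terminal methylene carbon C6. H4-C4 breaks and H4-C6 forms, so C6 ends as a methyl carbon in `[CH3:6]/[CH:1]=[CH:7]\[CH:3]=[CH:4]\C(F)(F)F`. C4-C3 rises to a double bond and so does C7-C1. C3-C7 drops to a single bond and so does C1-C6. The five carbons and the migrating hydrogen make up a ring of six atoms during the transfer.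

From this the forecaster reasoned that the hydrogen would bridge both carbon termini at the transition state. It expected a high barrier because the hydrogen would have to be partly detached from both carbons while the double bonds would be only partly delocalized. The forecaster thought that the trifluoromethyl group on C4 should change this little, and that it might raise the barrier somewhat. The forecaster judged the two ends to be chemically alike and expected the two sides to lie close in energy. On the position of the hydrogen, it reasoned that the transition state should therefore be close to symmetric. The forecaster expected the breaking bond to C4 to be marginally longer than the forming bond to C6, and it guessed a central transition state.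

Geometry comes first in what the calculation gives. The saddle point shows 1.43 Å for H4-C6 and 1.44 Å for H4-C4 at the transition state. For the electronic side a convention is needed: bond orders are Wiberg bond orders in the IAO basis and charges are IAO charges, at B3LYP-D3(BJ)/def2-SVP. The calculation gives an H4-C6 bond order of 0.46 at the transition state and an H4-C4 bond order of 0.45. Within the carbon chain it gives a C4-C3 bond order of 1.34, a C7-C1 bond order of 1.44 and a C3-C7 bond order of 1.48. As a measure of how evenly all of this proceeds, the calculation gives a synchronicity of 0.97 at the transition state, and along the path the bonds change in one stage.

The energies need their convention as well: barriers are counted from the reactant at its lowest located minimum; unless something else is named they are given in enthalpy, in the gas phase, at ωB97M-V/def2-TZVP//B3LYP-D3(BJ)/def2-SVP. The calculation gives a 35.5 kcal/mol barrier in enthalpy above the reactant at its lowest located minimum at ωB97M-V/def2-TZVP//B3LYP-D3(BJ)/def2-SVP in the gas phase. For the balance of the two sides it gives a reaction energy of -0.5 kcal/mol in enthalpy between the separate, relaxed molecules of the two sides at ωB97M-V/def2-TZVP//B3LYP-D3(BJ)/def2-SVP in the gas phase. How the figure depends on the method can be stated for the same structure: on this one geometry the barrier in enthalpy above the reactant at its lowest located minimum in the gas phase comes to 31.8 kcal/mol at B3LYP-D3(BJ)/def2-SVP, 33.5 kcal/mol at B3LYP-D3(BJ)/def2-TZVP, 30.0 kcal/mol at PBE0-D3(BJ)/def2-SVP, 33.8 kcal/mol at ωB97M-V/def2-SVP and 35.5 kcal/mol at ωB97M-V/def2-TZVP. As for the medium, going from the gas phase to the SMD (solvation model based on density) continuum model of acetonitrile at B3LYP-D3(BJ)/def2-SVP, in electronic energy, moves the barrier by 0.2 kcal/mol, which counts as about the same.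

The verdicts can now be taken item by item. On the energy, the blind forecast of 36.0 kcal/mol for the barrier in enthalpy above the reactant at its lowest located minimum at ωB97M-V/def2-TZVP//B3LYP-D3(BJ)/def2-SVP in the gas phase came out 0.5 kcal/mol too high, which counts as a hit. On the forming bond, the blind forecast of 1.40 Å for H4-C6 at the transition state came out 0.03 Å too short, which counts as a hit. On the breaking bond, the forecast of 1.42 Å for H4-C4 came out 0.02 Å too short, which counts as a hit. On the character of the saddle point, the blind forecast that the transition state would be central holds: the transition state is central.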